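I start with what is drawn. One molecule is `N[C:7](O)=[O:3]`. Its carbon C7 carries an amino group, a hydroxyl group and the doubly bonded oxygen O3. The other molecule is `C#[C:1][C:5](C)=O`. Its carbon C5 is a ketone carbon with a methyl group on one side and the alkynyl carbon C1 on the other. C1 is the inner end of a terminal triple bond. The product is `C#[C:1][C:7](N)(O)[O:3][C:5](C)=O`.

Now I list the bonds. C1-C7 forms. C5-O3 forms. C5-C1 breaks. C7-O3 drops to a single bond. No hydrogen moves. The acetyl group ends on O3, and the alkynyl group ends on C7, which is tetrahedral in the product. The four reacting atoms C1, C7, O3 and C5 form a ring of four atoms at the transition state.

What would one say from the structures alone? The forecaster reasoned that O3 would be the nucleophilic end and C5 the electrophilic one. It reasoned that oxygen attack would build tetrahedral character at C5. The forecaster thought the alkynyl group should then leave, since an alkynyl carbon should tolerate negative charge. So C5-C1 was expected to change before C1-C7, with the detached alkynyl fragment expected to swing onto C7 at the end. The forecaster pictured one transition state on a path that would run in two stages. It reasoned that cleaving a strong carbon-carbon bond in a neutral four-centre arrangement should cost a great deal of energy. The forecaster concluded that the transition state should lie late.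

Now I walk the path. I fix my conventions before any number. For the energies, what follows is electronic energy at B3LYP-D3(BJ)/def2-SVP in the gas phase wherever nothing else is named, with each barrier counted from the complex of the two partners. For the bonds, by bond order is meant the Wiberg bond order in the IAO basis.

I take a point on the reactant side and look at the three bonds around C1 and C5. In the calculation, at 24% of the stretch of the path in which the bonds change the electronic energy at B3LYP-D3(BJ)/def2-SVP in the gas phase is 51.6 kcal/mol above the complex of the two partners, with C1-C7 at 2.21 Å (bond order 0.09), C5-O3 at 1.86 Å (0.25), C5-C1 at 1.64 Å (0.83).

Next I want the top. The climb comes out as a barrier in electronic energy above the complex of the two partners at B3LYP-D3(BJ)/def2-SVP in the gas phase that comes to 69.5 kcal/mol. A second level on the same geometry gives a barrier in electronic energy above the complex of the two partners at ωB97M-V/def2-TZVP//B3LYP-D3(BJ)/def2-SVP in the gas phase that comes to 69.3 kcal/mol. On the height, the blind forecast of 52.0 kcal/mol for the barrier in electronic energy above the complex of the two partners at B3LYP-D3(BJ)/def2-SVP in the gas phase came out 17.5 kcal/mol too low.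

Where on the path is that top? The transition state lies at 46% of the stretch of the path in which the bonds change. Regarding its position, the blind forecast that the transition state would be late does not hold: judged by how far the bond changes have come, the transition state is central.

How do the two bonds at C5 stand there? The computed bond orders say that at the transition state, C5-C1 and C5-O3 are about equally far along.

I move on to the product side and look at the same three bonds again. There, at 76% of the stretch of the path in which the bonds change the electronic energy at B3LYP-D3(BJ)/def2-SVP in the gas phase is 40.2 kcal/mol above the complex of the two partners, with C1-C7 at 1.63 Å (bond order 0.87), C5-O3 at 1.47 Å (0.84), C5-C1 at 2.15 Å (0.11).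

Do the bonds change one after the other? The blind forecast that C5-C1 would change before C1-C7 along the path has the numbers leaning for it: the bond orders put C5-C1 slightly ahead on the reactant side, though not by enough on every measure for a firm call.

That leaves the shape of the path. The forecast that the path would run in two stages does not hold: the path has a single stage.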